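Start with the alkyne, `[CH:9]#[C:4]c1ccc([N+](=O)[O-])cc1`: its triple bond runs between C4 and C9. C4 carries a benzene ring, and that ring has a nitro group on the carbon opposite the alkyne, its nitrogen drawn with a formal plus charge and one of its oxygens with a formal minus charge. C9 is the terminal carbon, and its one other substituent is a hydrogen. The partner, `Cl[B:2](Cl)[Cl:5]`, is boron trichloride: B2 sits in the middle with three chlorines on it and no other neighbour, and one of those chlorines carries the label Cl5. Neither molecule bears an overall charge. The whole reaction as drawn is `O=[N+]([O-])c1ccc([C:4]#[CH:9])cc1.Cl[B:2](Cl)[Cl:5]>>O=[N+]([O-])c1ccc(/[C:4](=[CH:9]/[B:2](Cl)Cl)[Cl:5])cc1`.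

The step drawn here, read from left to right, is a haloboration of an alkyne, boron and the halogen adding to one side over four centres.

Two bonds form and one breaks. C9-B2 forms, which puts boron on the terminal carbon. C4-Cl5 forms, which puts chlorine on the carbon holding the ring. B2-Cl5 breaks, and Cl5 ends up on carbon with boron as its former partner. C9-C4 drops from a triple to a double bond. New in the product is a chlorinated alkene: C4 now bears Cl5 beside its ring, C9 now bears a boron with two chlorines beside its hydrogen, and as drawn Cl5 and B2 stand on the same side of the double bond, with the ring and B2 on opposite sides.

In the steps of this class two molecules meet at the saddle point; either barrier is a height above the separated molecules; energies, harmonic frequencies and geometries are from B3LYP-D3(BJ)/def2-SVP, each gas ideal, 1 atm, 298.15 K. A free energy of activation holds more than the electronic barrier: the changes in zero-point energy and thermal enthalpy, and the entropy change times minus the temperature. On this step a correction of +11.1 kcal/mol links the electronic barrier, 10.9 kcal/mol, to the barrier in free energy, 22.0 kcal/mol. Two molecules become one unit at the saddle point, so free motion turns into vibration: the entropy term alone comes to +10.8 kcal/mol. Counted over 87 of the class's steps, the correction has a median of +12.6 kcal/mol; the middle four fifths reach from +11.2 kcal/mol to +13.9 kcal/mol; the step told here lies under that range. With only the electronic barrier of a further step in hand: add 12.6 kcal/mol, keep 1.4 kcal/mol as margin; at least four of five counted steps lay inside. Checked on this step itself: 23.5 kcal/mol from the rule, 22.0 kcal/mol from the calculation, a distance of 1.5 kcal/mol, outside the margin.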